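What barrier does the step below have at each of three levels of theory, and by how much do the numbers differ?

In `C[C:5](=[O:6])[C:3](c1ccncc1)=[C:2]=[O:9]`, the ketene carbon C2 carries O9 and is joined to C3 by a double bond. C3 bears a pyridine ring and the acetyl carbon C5, which holds a methyl group and the carbonyl oxygen O6. In `FC(F)(F)[CH:7]=[O:8]`, the carbonyl carbon C7 carries a trifluoromethyl group and a hydrogen, and its oxygen is O8. The product is `C[C:5]1=[C:3](c2ccncc2)[C:2](=[O:9])[O:8][C@H:7](C(F)(F)F)[O:6]1`, with a six-membered ring of O6, C5, C3, C2, O8 and C7.

Two bonds form, O6-C7 and C2-O8. The chain of four atoms O6, C5, C3 and C2 thus closes onto the two carbonyl atoms of the second molecule, and C7 becomes a ring carbon between O6 and O8. C5-C3 rises to a double bond. O6-C5, C3-C2 and C7-O8 each drop to a single bond.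

The step drawn here, read from left to right, is a [4+2] cycloaddition of an alpha-oxoketene with a carbonyl compound to a 1,3-dioxin-4-one.

The saddle point and the minima on both sides were optimised at B3LYP-D3(BJ)/def2-SVP in the gas phase. B3LYP/6-31G(d) and M06-2X/6-311+G(d,p) are single points on those geometries. How high does the saddle point stand at each level? What changes when the count starts from the complex of the partners? How much does each change of level shift the barrier?

Energies are given in electronic energy at B3LYP-D3(BJ)/def2-SVP in the gas phase, unless something else is named, and a barrier is counted from the separated molecules. For this step, the calculation gives a barrier of 0.3 kcal/mol in electronic energy above the separated molecules at B3LYP-D3(BJ)/def2-SVP in the gas phase. The path also passes through a complex, and the step from there has a barrier of 8.7 kcal/mol in electronic energy above the complex of the two partners at B3LYP-D3(BJ)/def2-SVP in the gas phase. Counted from the complex of the two partners the barrier in electronic energy at B3LYP-D3(BJ)/def2-SVP in the gas phase is 8.4 kcal/mol higher than counted from the separated molecules. Keep basis-set superposition in mind: with a double-zeta basis, partners that sit close use each other's basis functions, so the complex and the saddle point both come out a few kcal/mol too low relative to the separated molecules.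

Now the single points on the same geometries. The first of them yields a barrier of 6.0 kcal/mol in electronic energy above the separated molecules at B3LYP/6-31G(d)//B3LYP-D3(BJ)/def2-SVP in the gas phase. The second yields a barrier of 5.2 kcal/mol in electronic energy above the separated molecules at M06-2X/6-311+G(d,p)//B3LYP-D3(BJ)/def2-SVP in the gas phase.

How far do the two sides of the step lie apart? Across the whole step the optimisation level has a reaction energy of -36.7 kcal/mol in electronic energy between the separate, relaxed molecules of the two sides at B3LYP-D3(BJ)/def2-SVP in the gas phase. The first single point has a reaction energy of -30.5 kcal/mol in electronic energy between the separate, relaxed molecules of the two sides at B3LYP/6-31G(d)//B3LYP-D3(BJ)/def2-SVP in the gas phase. The second has a reaction energy of -36.9 kcal/mol in electronic energy between the separate, relaxed molecules of the two sides at M06-2X/6-311+G(d,p)//B3LYP-D3(BJ)/def2-SVP in the gas phase.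

Two shifts against the level of the geometries remain, taken in the same order. In electronic energy in the gas phase, the change from B3LYP-D3(BJ)/def2-SVP to B3LYP/6-31G(d)//B3LYP-D3(BJ)/def2-SVP raises the barrier, counted from the separated molecules, by 5.7 kcal/mol. For the second single point, in electronic energy in the gas phase, the change from B3LYP-D3(BJ)/def2-SVP to M06-2X/6-311+G(d,p)//B3LYP-D3(BJ)/def2-SVP raises the barrier, counted from the separated molecules, by 4.9 kcal/mol.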